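The bonds to be made and broken carry their atom labels in `CC[S:6]C.CC(C)[C:8](=[O:1])[O:9][OH:4]>>CC[S@:6](C)=[O:4].CC(C)[C:8]([OH:1])=[O:9]`. As drawn, from left to right, this step is an oxidation of a sulfide or thiophene at sulfur by a peracid. The sulfide is ethyl methyl sulfide: S6 is a divalent sulfur that bears one ethyl group and one methyl group. The peracid is the peroxy acid derived from isobutyric acid. Its carbonyl carbon C8 bears an isopropyl group, the doubly bonded O1 and the singly bonded O9. O9 is joined to O4, and O4 carries H4, the one hydrogen of the peroxy group, so the peracid presents the chain O1, C8, O9, O4, H4. Two bonds form and two break. S6-O4 forms, joining the sulfur of the sulfide to the terminal oxygen of the peroxy group. O4-O9 breaks, which detaches that oxygen from the acid part of the peracid. O4-H4 breaks too, and H4-O1 forms, so the hydrogen leaves O4 and ends on the oxygen that was the carbonyl oxygen of the peracid. Within the acid part, C8-O1 drops to a single bond and O9-C8 rises to a double bond, so the two oxygens on C8 exchange their roles. The ethyl, methyl and isopropyl groups hold no bond on this list of changes. New in the products are a sulfoxide, in which S6 carries O4 as a doubly drawn oxygen and is drawn with one defined configuration at sulfur, and a carboxylic acid, with the former H4 on O1 and O9 as its carbonyl oxygen. Counted from the separated molecules: electronic energies, gas phase, geometries from B3LYP-D3(BJ)/def2-SVP throughout. 7.7 kcal/mol at B3LYP/def2-SVP, 3.7 kcal/mol at B3LYP-D3(BJ)/def2-SVP: this step's barrier moves by -4.0 kcal/mol between the two. In its class, 56 steps computed alike, the same change comes to -3.8 kcal/mol in the median and to between -5.6 kcal/mol and -3.2 kcal/mol in eight of ten: this step lies inside that span. What to allow for on a next step of this class computed alike: 1.8 kcal/mol around the barrier at B3LYP/def2-SVP with the class's median added, as in eight of ten or more of these steps. For this step too the sum came within the allowance: 3.9 kcal/mol, 0.2 kcal/mol from its barrier at B3LYP-D3(BJ)/def2-SVP.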